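`Cl[C:7]([CH:4]=[CH2:9])=[CH2:3].Fc1c(F)c(F)c(C[CH:2]=[O:5])c(F)c1F`

Start with what you can read off the structures as drawn. In the diene, a chlorine sits on C7, and C7 is flanked by the methylene end C3 and by C4, which carries the other methylene end, C9. In the aldehyde, the carbonyl carbon C2 bears a hydrogen and a methylene group, and that methylene leads to a ring carrying five fluorines. Here is the step: `Cl[C:7]([CH:4]=[CH2:9])=[CH2:3].Fc1c(F)c(F)c(C[CH:2]=[O:5])c(F)c1F>>Fc1c(F)c(F)c(C[C@H:2]2[CH2:9][CH:4]=[C:7](Cl)[CH2:3][O:5]2)c(F)c1F`.

As drawn, from left to right, this step is a hetero-Diels-Alder reaction of a diene with a heterodienophile.

Two bonds form, C9-C2 and C3-O5. C2-O5, C3-C7 and C4-C9 drop to single bonds, and C4-C7 rises to a double bond. The product holds a six-membered ring containing O5.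

What barrier would you expect from the structures alone? The forecaster reasoned that the chlorine on C7 would do little to lower it. It thought the fluorinated ring would sharpen C2 only modestly, since one methylene would insulate it. It argued that a carbonyl group with nothing bound to its oxygen would face a higher barrier than an all-carbon cycloaddition, because its pi bond should be strong.

And the reaction energy? The forecaster pictured the strong carbonyl pi bond and one other pi bond traded for sigma bonds. It expected the net gain to be real but smaller than for a purely hydrocarbon cycloaddition.

Now to the calculation. Throughout, energies are given in electronic energy at ωB97M-V/def2-TZVP//B3LYP-D3(BJ)/def2-SVP in the gas phase and a barrier is counted from the separated molecules, unless something else is named. So how high is the climb? The calculation arrives at a barrier that comes to 28.5 kcal/mol above the separated molecules, in electronic energy at ωB97M-V/def2-TZVP//B3LYP-D3(BJ)/def2-SVP in the gas phase. The blind forecast of 30.0 kcal/mol for the barrier in electronic energy above the separated molecules at ωB97M-V/def2-TZVP//B3LYP-D3(BJ)/def2-SVP in the gas phase came out 1.5 kcal/mol too high, which counts as a hit.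

What do other levels say about the same saddle point? In the calculation, one set of structures, the saddle point and the minima on both sides as optimised at B3LYP-D3(BJ)/def2-SVP, gives a barrier in electronic energy above the separated molecules in the gas phase of 22.9 kcal/mol at B3LYP-D3(BJ)/def2-SVP, 28.5 kcal/mol at B3LYP/6-31G(d), 24.8 kcal/mol at M06-2X/6-31G(d), 29.5 kcal/mol at ωB97X-D/def2-TZVP and 28.5 kcal/mol at ωB97M-V/def2-TZVP. Take each shift in turn. Set against B3LYP-D3(BJ)/def2-SVP, B3LYP/6-31G(d)//B3LYP-D3(BJ)/def2-SVP raises the barrier, counted from the separated molecules, by 5.6 kcal/mol; both barriers are in electronic energy in the gas phase. Next, set against B3LYP-D3(BJ)/def2-SVP, M06-2X/6-31G(d)//B3LYP-D3(BJ)/def2-SVP raises the barrier, counted from the separated molecules, by 1.9 kcal/mol; both barriers are in electronic energy in the gas phase. Then, set against B3LYP-D3(BJ)/def2-SVP, ωB97X-D/def2-TZVP//B3LYP-D3(BJ)/def2-SVP raises the barrier, counted from the separated molecules, by 6.6 kcal/mol; both barriers are in electronic energy in the gas phase.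

What about a surrounding medium? First, the barrier, counted from the separated molecules, moves by 1.0 kcal/mol on the way from the gas phase into a conductor-like polarizable continuum model of acetonitrile, at B3LYP-D3(BJ)/def2-SVP, in electronic energy: the two values count as about the same. Next, the barrier, counted from the separated molecules, moves by 0.3 kcal/mol on the way from the gas phase into the SMD (solvation model based on density) continuum model of acetonitrile, at B3LYP-D3(BJ)/def2-SVP, in electronic energy: the two values count as about the same. Then, the barrier, counted from the separated molecules, moves by 0.5 kcal/mol on the way from the gas phase into a conductor-like polarizable continuum model of toluene, at B3LYP-D3(BJ)/def2-SVP, in electronic energy: the two values count as about the same. Finally, the barrier, counted from the separated molecules, moves by 0.2 kcal/mol on the way from the gas phase into the SMD (solvation model based on density) continuum model of toluene, at B3LYP-D3(BJ)/def2-SVP, in electronic energy: the two values count as about the same.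

Where does the step lead? The path ends with a reaction energy that comes to -27.0 kcal/mol between the minima at the two ends of the path, in electronic energy at ωB97M-V/def2-TZVP//B3LYP-D3(BJ)/def2-SVP in the gas phase. The same path has a reaction energy that comes to -26.0 kcal/mol between the minima at the two ends of the path, in electronic energy at B3LYP-D3(BJ)/def2-SVP in the gas phase. The two sides show a reaction energy that comes to -29.6 kcal/mol between the separate, relaxed molecules of the two sides, in electronic energy at ωB97M-V/def2-TZVP//B3LYP-D3(BJ)/def2-SVP in the gas phase. The blind forecast of -19.0 kcal/mol for the reaction energy in electronic energy between the separate, relaxed molecules of the two sides at ωB97M-V/def2-TZVP//B3LYP-D3(BJ)/def2-SVP in the gas phase came out 10.6 kcal/mol too high. The path computed for this step runs through the exo saddle point.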